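The forecaster thought first of a ring closure: the open chain `N[C:9](=[O:6])[CH:5]=[C:4](O)O` would have to bend until the carbonyl oxygen O6 reaches the far carbon C4, giving `N[C:9]1=[CH:5][C:4](O)(O)[O:6]1`. As drawn, C4-O6 forms, C4-C5 and C9-O6 drop to single bonds, C9-C5 rises to a double bond, and the product holds a ring of four atoms with two hydroxyl groups on C4 and an amino group on C9.

What would such a closure cost? The forecaster reasoned that the two hydroxyl groups on C4 should make that carbon a poor target for an attacking oxygen. It reasoned that the amino group on C9 might help O6 slightly, but that it would also stabilise the open amide form. The forecaster judged geometry to be the dominant factor, and it thought that the oxygen would be forced to approach C4 along an unfavourable direction. The small ring of the product was expected to be costly as well. The forecaster concluded that the reaction should be strongly uphill, so that the barrier should be large. It inferred that the transition state should be late and product-like, and that it would be reached only once O6 had come close to its final distance from C4.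

What has to be known first? Whether a genuine saddle point joins the two structures, and what it looks like. The optimised saddle point, in which the reacting atoms form a ring of four atoms, has a single imaginary frequency of 275i cm-1. How close has the oxygen come? The structure there shows C4-O6 measuring 1.99 Å at the transition state, set against C4-O6 measuring 1.56 Å at the product end of the path. On this distance, the blind forecast of 1.85 Å for C4-O6 at the transition state came out 0.14 Å too short, which counts as a hit.

A length alone says nothing about how the electrons have moved, and a second kind of quantity is needed. A word on definitions: by bond order is meant the Wiberg bond order in the IAO basis, by charge the IAO charge, at B3LYP-D3(BJ)/def2-SVP. The new contact carries a bond order of 0.36 for C4-O6 at the transition state. Around the ring the calculation finds a bond order of 1.05 for C4-C5, a bond order of 1.39 for C9-C5 and a bond order of 1.28 for C9-O6. Do the two ends of the new bond change their charge on the way? For the carbon there is a charge of 0.48 e on C4 at the reactant end of the path and a charge of 0.58 e on C4 at the transition state. For the oxygen there is a charge of -0.51 e on O6 at the reactant end of the path and a charge of -0.56 e on O6 at the transition state. Is there any pause along the way? Along the path the bonds change in one stage.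

How far along does the saddle point lie? By the measure of the new bond, C4-O6 has made 47% of its change in bond order at the transition state. The blind forecast that the transition state would be late does not hold: the transition state is central.

Only the energies remain to be asked about, and they need a convention: energies are given in electronic energy at ωB97M-V/def2-TZVP//B3LYP-D3(BJ)/def2-SVP in the gas phase, unless something else is named, and a barrier is counted from the minimum at the reactant end of the path. Where does the ring end up relative to the chain? The closure comes with a 46.6 kcal/mol reaction energy in electronic energy between the minima at the two ends of the path at ωB97M-V/def2-TZVP//B3LYP-D3(BJ)/def2-SVP in the gas phase. How high is the climb to the saddle point? The calculation gives a barrier of 52.4 kcal/mol in electronic energy above the minimum at the reactant end of the path at ωB97M-V/def2-TZVP//B3LYP-D3(BJ)/def2-SVP in the gas phase. As to that height, the blind forecast of 49.0 kcal/mol for the barrier in electronic energy above the minimum at the reactant end of the path at ωB97M-V/def2-TZVP//B3LYP-D3(BJ)/def2-SVP in the gas phase came out 3.4 kcal/mol too low.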